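The forecaster's first thought on seeing `C=[C:1](C)/[C:4]([OH:5])=[C:7](\C)N` next to `[H]/[O+:5]=[C-:4]/[C:7](C)(N)[C:1](=C)C` was that the isopropenyl group should walk from one end of a double bond to the other. The forecaster pictured C1 sliding sideways over the bond between C4 and C7, and it reasoned that C1 would pass through a bridged arrangement with a partial bond to each end.

What the drawings say, for my own reference. C1 is the substituted carbon of the isopropenyl group. In the reactant it sits on C4, which also carries the hydroxyl oxygen O5. C7 carries a methyl group and the amino group. C7-C1 forms and C4-C1 breaks. C4-C7 drops to a single bond, and C4-O5 rises to a double bond. In the product C7 has four single bonds, and C4 is left bonded only to C7 and O5, drawn with a formal negative charge next to a formal positive charge on O5. C1, C4 and C7 make up the ring of three atoms at the transition state.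

Now the forecaster's chain of reasoning. The forecaster judged that the two-bonded C4 of the product should be costly to build, and it reasoned that the oxygen lone pair would be the only help that this carbon gets. The forecaster thought that the starting material would give up its conjugation along the way. The amino group on C7 and the pi system of the migrating group might help somewhat at the bridged stage, but the forecaster reasoned that neither could pay for the divalent carbon. From this the forecaster expected a barrier above what ordinary pericyclic steps or tautomerizations would ask. The forecaster argued that a step this costly should have its saddle point on the product side. For the geometry the forecaster expected the breaking bond to be stretched beyond a normal single bond, and it thought that the forming bond should already be fairly short, so that C1 would stand closer to C7 than to C4.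

On to the calculation, geometry before energy. The bond to be broken starts with C4-C1 at 1.47 Å at the reactant end of the path. At the saddle point the calculation gives 1.79 Å for C7-C1 and 1.91 Å for C4-C1 at the transition state. The new bond ends with C7-C1 at 1.54 Å at the product end of the path.

A convention to keep in mind for the next lines: bond orders are Wiberg bond orders in the IAO basis and charges are IAO charges, at B3LYP-D3(BJ)/def2-SVP. For the migrating carbon the calculation gives a C7-C1 bond order of 0.57 at the transition state and a C4-C1 bond order of 0.45. The other two bonds of the reacting set show a C4-O5 bond order of 1.15 and a C4-C7 bond order of 1.16. As a measure of progress, the two forming and breaking bonds have made 62% of their change in bond order on average. On the two bonds to C1, at the transition state, C4-C1 and C7-C1 are about equally far along. As for the course of the path, the path has a single stage.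

The charge on the carbon that C1 leaves is worth noting. The calculation gives a charge of 0.08 e on C4 at the reactant end of the path and a charge of -0.13 e on C4 at the transition state.

Energies next, with the convention stated once: barriers are counted from the minimum at the reactant end of the path; unless something else is named they are given in electronic energy, in the gas phase, at ωB97M-V/def2-TZVP//B3LYP-D3(BJ)/def2-SVP. The calculation gives a barrier of 63.2 kcal/mol in electronic energy above the minimum at the reactant end of the path at ωB97M-V/def2-TZVP//B3LYP-D3(BJ)/def2-SVP in the gas phase. For the whole step it gives a reaction energy of 48.4 kcal/mol in electronic energy between the minima at the two ends of the path at ωB97M-V/def2-TZVP//B3LYP-D3(BJ)/def2-SVP in the gas phase.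

Now the verdicts, item by item. On the height: the blind forecast of 58.0 kcal/mol for the barrier in electronic energy above the minimum at the reactant end of the path at ωB97M-V/def2-TZVP//B3LYP-D3(BJ)/def2-SVP in the gas phase came out 5.2 kcal/mol too low. On the forming bond: the blind forecast of 1.85 Å for C7-C1 at the transition state came out 0.06 Å too long, which counts as a hit. On the breaking bond: the forecast of 2.15 Å for C4-C1 came out 0.24 Å too long. On where the saddle point lies: the blind forecast that the transition state would be late holds: the saddle point is late.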